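How high is the barrier for this step, and what does its transition state look like: `C[C@H](Cl)[CH:1]=[O+:3][BH3-:9]>>C[C@H](Cl)[CH2:1][O:3][BH2:9]`?

The forecaster's first thought on seeing these structures went to the bond between boron and O3: with the boron attached from the outset, C1 should be strongly activated. Let us read the drawing slowly, so that you can follow that thought. On the left, O3 carries a formal positive charge and B9 a formal negative one. B9 bears three hydrogens, and H9 is one of them. C1 is double-bonded to O3, and it also holds one hydrogen and the carbon that bears the methyl group and the chlorine. On the right, H9-C1 is a new bond, B9-H9 is lost, and C1-O3 drops to a single bond. O3 stays bonded to B9 on both sides of the arrow. So H9 has to travel between two atoms that are both bonded to O3, and the carbon with the methyl group and the chlorine keeps all its bonds as drawn.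

As drawn, from left to right, this step is a hydride shift from boron to carbon in the Lewis adduct of a borane and a carbonyl compound.

The forecaster reasoned that the charge-separated adduct should collapse to a neutral product. It reasoned that a new carbon-hydrogen bond and a strong boron-oxygen bond would make the shift strongly exothermic. The forecaster judged that the price of the barrier would lie in the geometry. It expected that cost to come from bending the boron-hydrogen bond toward C1. The forecaster concluded that the transition state should be early. It pictured the boron-hydrogen bond stretched slightly from its normal value. The carbon-hydrogen bond should still be long at that point. The forecaster guessed a figure for the barrier and a figure for each of those two lengths.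

Those thoughts came from the drawing alone. Now let us go through the calculation one question at a time, beginning with the energy.

What follows is electronic energy at ωB97M-V/def2-TZVP on geometries from B3LYP-D3(BJ)/def2-SVP in the gas phase wherever nothing else is named, with each barrier counted from the minimum at the reactant end of the path.

How high is the climb, then? The barrier in electronic energy above the minimum at the reactant end of the path in the gas phase, always with the saddle point and the minima on both sides as optimised at B3LYP-D3(BJ)/def2-SVP, comes to 15.0 kcal/mol at B3LYP-D3(BJ)/def2-SVP, 13.1 kcal/mol at M06-2X/6-311+G(d,p), 13.3 kcal/mol at M06-2X/def2-TZVP, 13.8 kcal/mol at PBE0-D3(BJ)/def2-SVP and 13.2 kcal/mol at ωB97M-V/def2-TZVP. The blind forecast of 12.0 kcal/mol for the barrier in electronic energy above the minimum at the reactant end of the path at ωB97M-V/def2-TZVP//B3LYP-D3(BJ)/def2-SVP in the gas phase lies 1.2 kcal/mol under the calculated value and counts as a hit.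

What lies between the two ends of the path? The step as a whole comes to a reaction energy of -42.6 kcal/mol in electronic energy between the minima at the two ends of the path at ωB97M-V/def2-TZVP//B3LYP-D3(BJ)/def2-SVP in the gas phase.

Next, what motion carries the atoms across the saddle point? The structure there has a single imaginary frequency of 267i cm-1. Of the stretching of the two forming and breaking bonds in the imaginary mode, H9-C1 makes up 99%.

Now follow the travelling hydrogen, beginning at boron. The path opens with B9-H9 measuring 1.22 Å at the reactant end of the path, and the structure then shows B9-H9 measuring 1.24 Å at the transition state. The forecast of 1.35 Å for B9-H9 is 0.11 Å longer than the calculated value.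

Look across the gap to the carbon. The optimised saddle point has H9-C1 measuring 2.07 Å. The forecast of 1.55 Å for H9-C1 is 0.52 Å shorter than the calculated value. The path closes with H9-C1 measuring 1.10 Å at the product end of the path.

For the remaining questions we need two further quantities. Bond orders are Wiberg bond orders in the IAO basis and charges are IAO charges, at B3LYP-D3(BJ)/def2-SVP.

How far have the bonds come? The two bonds at H9 carry an H9-C1 bond order of 0.07 at the transition state and a B9-H9 bond order of 0.87. The two bonds at O3 carry a C1-O3 bond order of 1.53 and a B9-O3 bond order of 0.54.

The charges come next, atom by atom, with a charge of -0.25 e on B9 at the reactant end of the path, a charge of -0.02 e on H9 and a charge of 0.28 e on C1. Set beside these stand a charge of -0.19 e on B9 at the transition state, a charge of -0.02 e on H9 and a charge of 0.31 e on C1.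

Last comes the overall look of the saddle point. H9-C1 stands at 4% of its change in bond order, and B9-H9 stands at 10% of its change in bond order. On average the two forming and breaking bonds stand at 7% of their change in bond order. The same structure has a synchronicity of 0.60 at the transition state. Along the path the bonds change in one stage. The blind forecast that the transition state would be early holds: the transition state is early.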